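`C/[C:9](O)=[C:4](O)\[N:8]=[CH:3]/N`

The bonds to be made and changed in this step lie among the labelled atoms C9, C4, N8 and C3 of `C/[C:9](O)=[C:4](O)\[N:8]=[CH:3]/N>>C[C@:9]1(O)[C@@H:3](N)[N:8]=[C:4]1O`. A carbon-carbon bond forms, a carbon-nitrogen single bond becomes a double bond, a carbon-carbon double bond becomes a single bond and a carbon-nitrogen double bond becomes a single bond: this pattern the step shares with the other members of its class, steps that start from one molecule, all from a public data set, all recomputed alike. In the steps of one class the same bonds change and the same ones share an atom; the members have at most 10 non-hydrogen atoms. The reactant `C/[C:9](O)=[C:4](O)\[N:8]=[CH:3]/N` is an open chain in which the four atoms stand in the row C9, C4, N8, C3. A double bond joins C9 to C4, a single bond joins C4 to N8, and a double bond joins N8 to C3. C9 carries a methyl group and a hydroxyl group, C4 carries a hydroxyl group, and C3 carries a hydrogen and an amino group. The two ends of the row, C9 and C3, are the atoms that meet: C9-C3 forms. In the same step C4-C9 drops to a single bond, C4-N8 rises to a double bond and C3-N8 drops to a single bond. No bond breaks. At the saddle point the reacting atoms form a ring of four atoms. What is new in the product `C[C@@:9]1(O)[C:4](O)=[N:8][C@@H:3]1N` is a four-membered ring closed by C9-C3. C9 and C3 are now saturated stereocentres of that ring, and C4 is the ring carbon that bears its hydroxyl group on the double bond to N8. The geometries come from B3LYP-D3(BJ)/def2-SVP; the barriers, electronic energies in the gas phase, count from the minimum at the reactant end of the path. This step's barrier is 45.4 kcal/mol at B3LYP/def2-SVP and 45.5 kcal/mol at B3LYP-D3(BJ)/def2-SVP: it moves by +0.1 kcal/mol. The class's own record, 289 steps computed alike: a median move of -0.3 kcal/mol, eight of ten from -0.8 kcal/mol to +0.1 kcal/mol: this step lies at the upper edge of that span. The class's median move is small, -0.3 kcal/mol, so it is the allowance that counts; for a next step of this class computed alike, add the class's median to its barrier at B3LYP/def2-SVP and allow 0.5 kcal/mol either way for the barrier at B3LYP-D3(BJ)/def2-SVP: of the steps counted, eight of ten or more bear that out. For this step the sum of 45.4 kcal/mol and the median is 45.1 kcal/mol; the barrier at B3LYP-D3(BJ)/def2-SVP is 45.5 kcal/mol, 0.4 kcal/mol away, within the allowance; without the median the distance is 0.1 kcal/mol; on this step the median added makes the miss larger, not smaller. This step is one of the 289 steps counted.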